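Take the structures as you would draw them on the board. In the tert-butyl member the azide is `CC(C)(C)[N:8]=[N+:2]=[N-:3]`, and N8 carries a tert-butyl group. In the 3-fluorophenyl member the azide is `[N-:3]=[N+:2]=[N:8]c1cccc(F)c1`, and N8 carries a ring with fluorine at its meta position. The other partner is `C[C:9]#[C:6]Br` in both: C9 carries the methyl group and C6 carries the bromine. What has changed, then? One group, and it sits directly on a reacting atom. N8-C9 forms at one end of the azide and N3-C6 forms at the other, closing a ring of five atoms.

What would you say from the drawings alone? The forecaster reasoned that the aryl ring would conjugate with the azide and ease its bending toward the cyclic geometry. The forecaster thought the meta fluorine would help a little through a mild inductive pull. The forecaster argued that the tert-butyl group could offer no conjugation and that its methyl groups would press on N8. The forecaster expected both effects to point the same way, and it guessed a definite gap in favour of the 3-fluorophenyl member.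

Energies are given in electronic energy at ωB97M-V/def2-TZVP//B3LYP-D3(BJ)/def2-SVP in the gas phase, unless something else is named, and a barrier is counted from the separated molecules. On the direction, the blind forecast that the 3-fluorophenyl member would have the lower barrier holds: the barrier in electronic energy above the separated molecules at ωB97M-V/def2-TZVP//B3LYP-D3(BJ)/def2-SVP in the gas phase for the 3-fluorophenyl member, 21.6 kcal/mol, is lower than that for the tert-butyl member, 22.8 kcal/mol. The blind forecast of 3.0 kcal/mol for the gap by which the 3-fluorophenyl member would lie below the other, both barriers taken in electronic energy above the separated molecules at ωB97M-V/def2-TZVP//B3LYP-D3(BJ)/def2-SVP in the gas phase, came out 1.8 kcal/mol too large, which counts as a hit. Member against member, the barrier in electronic energy above the separated molecules at ωB97M-V/def2-TZVP//B3LYP-D3(BJ)/def2-SVP in the gas phase of the 3-fluorophenyl member lies 1.2 kcal/mol below that of the tert-butyl member.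

Now look at each transition state. The changed group stands on N8. The bond to ask about next is N8-C9, and you read it beside N3-C6. How long are they? N8-C9 at the transition state of the tert-butyl member, 2.29 Å, is longer than N3-C6, 2.12 Å. N8-C9 at the transition state of the 3-fluorophenyl member, 2.29 Å, is longer than N3-C6, 2.14 Å.

How far has each bond come? Bond orders are Wiberg bond orders in the IAO basis, at B3LYP-D3(BJ)/def2-SVP. N3-C6 and N8-C9 are about equally far along at the transition state of the tert-butyl member, and N3-C6 and N8-C9 are about equally far along at the transition state of the 3-fluorophenyl member. The two members are about the same in the N8-C9 distance, the N3-C6 distance, the share of its change in bond order that N8-C9 has made and the share of its change in bond order that N3-C6 has made, all at the transition state. And where on the path does this point sit? The transition state is early in both members.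

Where does the step end? The ring is closed in `Cc1c(Br)nnn1C(C)(C)C` and in `Cc1c(Br)nnn1-c1cccc(F)c1`. The reaction energy in electronic energy between the separate, relaxed molecules of the two sides at ωB97M-V/def2-TZVP//B3LYP-D3(BJ)/def2-SVP in the gas phase for the tert-butyl member, -74.9 kcal/mol, is lower than that for the 3-fluorophenyl member, -73.8 kcal/mol.

You can set a second pair of barriers beside the one you started from: the barrier in electronic energy above the separated molecules at B3LYP-D3(BJ)/def2-SVP in the gas phase for the tert-butyl member, 17.6 kcal/mol, is higher than that for the 3-fluorophenyl member, 16.2 kcal/mol.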